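Start with what is drawn. The diene `Cl[C:1]([CH:7]=[CH2:8])=[CH2:3]` is an open chain of four carbons, C3, C1, C7 and C8. Its two ends, C3 and C8, are plain methylene groups. The chlorine sits on C1, one of the two inner carbons, and C7 next to it carries only a hydrogen. The other reactant, `O=C1OC(=O)[CH:9]=[CH:6]1`, is a five-membered cyclic anhydride. Its alkene carbons C6 and C9 each have a carbonyl group as neighbour, and the two carbonyl groups are tied to each other through the ring oxygen.

The bonds that must change can be read straight from `Cl[C:1]([CH:7]=[CH2:8])=[CH2:3].O=C1OC(=O)[CH:9]=[CH:6]1>>O=C1OC(=O)[C@H:9]2[CH2:3][C:1](Cl)=[CH:7][CH2:8][C@@H:6]12`. C8-C6 forms and C3-C9 forms, which joins the diene ends to the alkene of the anhydride. C8-C7 drops to a single bond, C1-C3 drops to a single bond, C6-C9 drops to a single bond, and C7-C1 rises to a double bond. The reacting atoms make a ring of six atoms at the transition state. The product is a cyclohexene fused to the anhydride ring, with the chlorine on the new double bond.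

The fork lies in how the two molecules come to meet, and the two paths go by the names exo and endo. Both change the very same six bonds. The exo path ends at `O=C1OC(=O)[C@@H]2CC=C(Cl)C[C@H]12` and the endo path at `O=C1OC(=O)[C@@H]2CC(Cl)=CC[C@H]12`. These are mirror images, and the hand drawn is arbitrary, as each path gives both enantiomers.

What would one say from the structures alone? The forecaster reasoned that a chlorine on an inner carbon should have little say in the way the two molecules approach each other. It reasoned that in the endo arrangement the carbonyl carbons would come close to the middle carbons of the diene, and that a weak stabilising contact should arise there. The exo arrangement was expected to give up this contact in exchange for somewhat more room. The forecaster judged that the extra room would count for little with an open-chain diene whose ends carry only hydrogens. The forecaster expected that the endo path would have the lower barrier, though by a narrower margin than a rigid cyclic diene would give.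

For the energies a convention is needed: what follows is electronic energy at ωB97M-V/def2-TZVP on geometries from B3LYP-D3(BJ)/def2-SVP in the gas phase wherever nothing else is named, with each barrier counted from the separated molecules. On the order of the two barriers, the blind forecast that the endo path would have the lower barrier holds: the barrier in electronic energy above the separated molecules at ωB97M-V/def2-TZVP//B3LYP-D3(BJ)/def2-SVP in the gas phase on the exo path, 15.3 kcal/mol, is higher than that on the endo path, 14.2 kcal/mol. As to the size of the gap, the blind forecast of 2.0 kcal/mol for the gap by which the endo path would lie below the other, both barriers taken in electronic energy above the separated molecules at ωB97M-V/def2-TZVP//B3LYP-D3(BJ)/def2-SVP in the gas phase, came out 0.9 kcal/mol too large, which counts as a hit.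

Put as one difference from the common zero, the barrier in electronic energy above the separated molecules at ωB97M-V/def2-TZVP//B3LYP-D3(BJ)/def2-SVP in the gas phase of the exo path lies 1.1 kcal/mol above that of the endo path. The verdict of the calculation is that the endo path is favoured over the exo path, of the paths computed.

Next comes the product side. The exo path shows a reaction energy on the exo path of -46.5 kcal/mol in electronic energy between the separate, relaxed molecules of the two sides at ωB97M-V/def2-TZVP//B3LYP-D3(BJ)/def2-SVP in the gas phase. For its rival the calculation gives a reaction energy on the endo path of -47.5 kcal/mol in electronic energy between the separate, relaxed molecules of the two sides at ωB97M-V/def2-TZVP//B3LYP-D3(BJ)/def2-SVP in the gas phase. Since enantiomers are equal in energy, the gap between these reaction energies can only come from the conformers computed.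

What sets the two transition states apart? A word on the yardsticks comes before the answer: bond orders are Wiberg bond orders in the IAO basis and charges are IAO charges, at B3LYP-D3(BJ)/def2-SVP. On the position along the way from reactants to product, the transition state is early in both paths. Looking at the two new bonds and the four carbons that they join, the two paths are about the same in the share of its change in bond order that C8-C6 has made, the share of its change in bond order that C3-C9 has made, the charge on C8, the charge on C3, the charge on C6 and the charge on C9, all at the transition state.

One more check is the energy taken directly at the method used for the geometries. There the barrier in electronic energy above the separated molecules at B3LYP-D3(BJ)/def2-SVP in the gas phase on the endo path, 7.1 kcal/mol, is lower than that on the exo path, 8.8 kcal/mol.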